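I begin where the forecaster began, with the structures: `[CH2:5]([Br:1])CCC[N:2]1[C@H](CCCC1)/C=C1/C(Nc2c1cccc2)=O>>O=C1Nc2ccccc2/C1=C\[C@@H]1[N+:2]2(CCCC1)CCC[CH2:5]2.[Br-:1]`. In kind, the step is a displacement of bromide by an amine of the same chain, which closes a ring. I read the drawing. The reactant has a six-membered ring that holds N2. A four-carbon chain runs from N2 and ends in C5, which carries Br1. Two bonds change: N2-C5 forms and C5-Br1 breaks. The product has a new five-membered ring, a positive charge on N2 and a separate bromide.

The forecaster thought of charge at once. It reasoned that a neutral molecule gives an ion pair here. It concluded that nothing would stabilise that separation in the gas phase. The forecaster reasoned that the tether freezes only a few rotors. It argued that the short chain should bar a perfectly linear approach of nitrogen, C5 and bromine. It expected the ring substituent with the oxindole unit to crowd N2 a little. It thought the vinyl group would slightly reduce the nucleophilicity of N2. The lactam dipole could offer the departing bromide some electrostatic help, in the forecaster's view. It judged bromide a good leaving group. From these points the forecaster inferred a figure for the barrier. It expected C5-Br1 to stretch beyond its normal length, given a late and ionic process. It reasoned that the constrained ring should favour a moderately close approach of nitrogen to carbon. It expected N2-C5 to be fairly advanced but longer than in the product.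

Now I turn to the calculation. The origin of both geometries and energies is the neural network potential OrbMol v2. The scale is gas-phase free energy (Grimme's treatment of low modes, at 298 K and 1 atm), from the reactant-side minimum.

How high is the climb? The step has a 25.1 kcal/mol barrier. The blind guess of 22.0 kcal/mol for the barrier proved 3.1 kcal/mol too low. Comparing the two sides, I note a -0.8 kcal/mol reaction energy, from the first minimum to the last, with the products together as an ion pair. A single initial conformer lies behind the barrier.

Next I ask about the two bonds at the transition state. The bond orders are Wiberg's, from GFN2-xTB. The computation shows an N2-C5 bond order of 0.34 in the transition state and a C5-Br1 bond order of 0.53.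

Now C5-Br1. The reactant has a C5-Br1 length of 1.95 Å at the start of the path. The saddle point shows C5-Br1 at 2.51 Å at the transition state. The forecast of 2.60 Å for C5-Br1 lay 0.09 Å too long.

I turn to N2-C5. The product carries N2-C5 of length 1.53 Å in the path's last minimum. In the optimised saddle point I find an N2-C5 distance of 2.02 Å at the transition state. The guess of 2.05 Å for N2-C5 lay 0.03 Å too long. The potential aims to copy ωB97M-V/def2-TZVPD.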